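`O=[C:7]1[O:8][CH2:6][CH:2]=[CH:1][C@H:3]1c1ccncc1>>O=[C:7]=[O:8].c1cc(/[CH:3]=[CH:1]\[CH:2]=[CH2:6])ccn1`

`CC(C)(C)[C@H:3]1[CH:1]=[CH:2][CH2:6][O:8][C:7]1=O>>CC(C)(C)/[CH:3]=[CH:1]\[CH:2]=[CH2:6].O=[C:7]=[O:8]`

The two reactions shown share their class: either one, taken from left to right as drawn, is a retro-hetero-Diels-Alder loss of carbon dioxide from a 3,6-dihydro-2-pyranone to a diene.

Single change between the two structures: the 4-pyridyl member carries a 4-pyridyl group where the tert-butyl member carries a tert-butyl group. Left-hand side of each member: one molecule, a six-membered ring with the ester group built into it. Right-hand side: two molecules, carbon dioxide and an open-chain diene. The bond changes are identical in the two members, so I note them once. C3-C7 breaks and C6-O8 breaks. O8-C7 rises to a double bond, and C7 and O8 now belong to carbon dioxide. C3-C1 rises to a double bond, C2-C6 rises to a double bond, and C1-C2 drops to a single bond, so the chain C3, C1, C2, C6 is the diene. The changed group sits on C3 on each side, directly on an atom whose bonds change. On the left, C3 is the ring carbon between C1 and C7; on the right, it is a diene end carbon, double-bonded to C1. Attachment point: in the 4-pyridyl member, the ring carbon opposite the pyridine nitrogen; in the tert-butyl member, the central carbon bearing three methyl groups.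

A reaction energy is, for both members, the difference between the separate, relaxed molecules of the two sides, left-hand side subtracted from right-hand side; the four reaction energies are electronic energies, computed for the gas phase; two reaction energies within 1.0 kcal/mol of each other are too close to call; otherwise the more negative one is named as the lower; the structures of reactants and products were optimised once, at B3LYP-D3(BJ)/def2-SVP, and both levels use them.

At B3LYP-D3(BJ)/def2-SVP, -2.2 kcal/mol is computed as the reaction energy of the 4-pyridyl member, 4.5 kcal/mol as that of the tert-butyl member; the 4-pyridyl member's reaction energy is the lower of the two, by 6.7 kcal/mol.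

At ωB97M-V/def2-TZVP the reaction energy of the 4-pyridyl member is -1.2 kcal/mol and that of the tert-butyl member 4.3 kcal/mol: the 4-pyridyl member is lower in reaction energy by 5.5 kcal/mol.

On paper, the tert-butyl member's reaction forwards and the 4-pyridyl member's backwards add up to an exchange, whose energy is the tert-butyl member's reaction energy less the 4-pyridyl member's.

The step from B3LYP-D3(BJ)/def2-SVP to ωB97M-V/def2-TZVP changes the reaction energy of the 4-pyridyl member by +1.0 kcal/mol and that of the tert-butyl member by -0.2 kcal/mol; the difference reads +6.7 kcal/mol at B3LYP-D3(BJ)/def2-SVP and +5.5 kcal/mol at ωB97M-V/def2-TZVP and so changes by 1.2 kcal/mol.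

In this class, where 388 pairs of 307 reactions are counted, a pair's difference changes by a median of 0.4 kcal/mol, against 1.3 kcal/mol for a reaction energy alone, both as sizes; in eight pairs out of ten the change is 1.3 kcal/mol or less; 286 pairs can be ranked at B3LYP-D3(BJ)/def2-SVP, and at ωB97M-V/def2-TZVP the ranking is unchanged in 255, reversed in none and lost, as too close, in 31; this pair is one of the pairs counted for the class.

For a pair of the class that was not counted, carry the difference at B3LYP-D3(BJ)/def2-SVP over unchanged; eight times out of ten the difference at ωB97M-V/def2-TZVP lies within 1.3 kcal/mol of that; the lower member stays the lower in 255 of 286 pairs that can be ranked; for a single reaction energy the median shift is 1.3 kcal/mol: at least twice a difference's 0.4 kcal/mol; the 1.3 kcal/mol reflects how the differences scatter, not how accurate either level is.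

This pair: a change of 1.2 kcal/mol in the difference, within the 1.3 kcal/mol that covers eight pairs in ten; the 4-pyridyl member stays the lower member, at B3LYP-D3(BJ)/def2-SVP and at ωB97M-V/def2-TZVP.

How often such an estimate holds was counted on some computed cases of the class; for further cases it may hold less often.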